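Take `C[C:7](O[C:11](C)(O)[CH2:5][CH3:8])=[CH2:4]`, the start of the first reaction. At one end of this molecule a carbon-carbon double bond joins C7 to the methylene carbon C4, and C7 carries a methyl group as well. From C7 an oxygen atom leads to C11, a carbon with four neighbours: that oxygen, a hydroxyl group, a methyl group and the methylene carbon C5. From C5 the chain runs on to C8, the methyl end of an ethyl group, and H8 is one of the hydrogens on C8.

Next comes `C=[C:12](C)[CH2:10][NH:13][C:9](C)=O`, the start of the second reaction. At one end of this molecule stands an amide: C9 carries a methyl group and a carbonyl oxygen, and it is bonded to N13, which bears a hydrogen of its own. From N13 the chain runs on to the methylene carbon C10 and then to C12. C12 carries a methyl group and a double bond to a terminal methylene group. The hydrogens here all sit on carbon, apart from the one on N13.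

The first reaction ends in `C[C:7]1([CH3:4])O[C:11]1(C)O` and `[CH2:8]=[CH2:5]`. C4-H8 forms, and C11-C7 forms as well. C8-H8 breaks, and C11-C5 breaks too. The hydrogen H8 passes from C8 to C4, and C4 ends up as a methyl group on C7. C7-C4 drops to a single bond. C5-C8 rises to a double bond, and these two carbons leave as ethene. The new bond C11-C7 closes a three-membered ring of C7, the oxygen and C11. C7 now bears two methyl groups on that ring, and C11 keeps its hydroxyl group and its methyl group. At the transition state the reacting atoms H8, C4, C7, C11, C5 and C8 form a ring of six atoms.

The second reaction ends in `[NH:13]=[CH2:10]` and `C=[C:12](C)[C:9](C)=O`. C9-C12 forms. C10-C12 breaks, and N13-C9 breaks too. C10-N13 rises to a double bond, and these two atoms leave as an imine, with the hydrogen still on N13. The acetyl unit of C9, with its methyl group and its carbonyl oxygen, now sits on C12. C12 keeps its methyl group and its double bond to the terminal methylene group, and the new molecule is a ketone with that alkene beside the carbonyl group. At the transition state the reacting atoms C9, C12, C10 and N13 form a ring of four atoms.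

Some things recur in the two drawings. Each starting structure holds a terminal methylene group in a carbon-carbon double bond, and each has a chain interrupted by one atom other than carbon: oxygen in the first reaction, nitrogen in the second. Each reaction makes one new carbon-carbon bond and breaks one old one. Each also ends with a double bond where a single bond stood at the start.

Other things part them. In the first reaction the double bond of the start is used up and the oxygen stays bonded to both its carbons, while in the second reaction the double bond of the start stays and the nitrogen gives up its bond to the carbonyl carbon. The first reaction moves a hydrogen from one carbon to another, and its product carries a hydroxyl group on a new ring. The second reaction's products are open chains. With the two drawings side by side, one or more of the bonds that form or break in the first reaction end at a hydrogen atom, in the second reaction none does; both start from one molecule and end as more than one; the two are paired because their electronic barriers lie within 5.0 kcal/mol, their heavy atoms within three, they share no molecule and are not of one class.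

Each reaction as drawn is one step, with a saddle point lying between the reactant and its products. All barriers here stand at ωB97M-V/def2-TZVP on geometries from B3LYP-D3(BJ)/def2-SVP in the gas phase; each barrier is counted from the minimum at the reactant end of the path. Zero-point and thermal terms come from a frequency calculation at B3LYP-D3(BJ)/def2-SVP, at 298.15 K.

The first reaction's barrier in kcal/mol: electronic energy 94.9; with zero-point energy 89.6; enthalpy 89.4; free energy (harmonic, 1 atm) 90.4; free energy (low modes after Grimme, 1 M) 90.0.

For the second reaction, in kcal/mol: 99.7 in electronic energy, 97.0 with zero-point energy, 96.6 as an enthalpy, 99.1 as a free energy (harmonic, 1 atm), 98.0 as a free energy (low modes after Grimme, 1 M).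

Moving the standard state from 1 atm to 1 M leaves both free-energy barriers as they are: in each reaction one species goes in and one saddle point comes out. The low modes' treatment after Grimme moves the first reaction's barrier by -0.4 and the second's by -1.1 kcal/mol in the last step, apart from the standard state.

In electronic energy the second reaction's barrier is the higher by 4.8 kcal/mol, in free energy (low modes after Grimme, 1 M) by 8.0 kcal/mol: the gap has grown by 3.2 kcal/mol. Zero-point energy gives -2.6, the step to enthalpy +0.2, the step to free energy -1.5 and the last step +0.7 kcal/mol to the first reaction's barrier less the second's; a plus raises the first reaction's barrier against the second's. Of the four steps zero-point energy moves the gap most; in 81 of every 100 pairs of this kind (a hydrogen at the changing bonds in one reaction alone; both from one molecule to more than one) chosen as this one is, computed alike, in which one step leads at all, the same step leads; the parts of zero-point energy and of the last step have opposite signs. With zero-point energy the first reaction's barrier changes by -5.3 and the second reaction's by -2.7 kcal/mol: the lower step is the first reaction's.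

On the ethyl group of C11, C8-H8 sits at the methyl end, with C5 between C8 and C11. The drawings show fourteen bonds to hydrogen at the start of the first reaction and eleven at the start of the second. Above 2,500 cm-1 the first reaction has fourteen modes in the reactant and thirteen at the saddle point, the second eleven and eleven; in both the first count equals the number of bonds to hydrogen atoms; C8-H8, the one bond to hydrogen that breaks in the first reaction, stands beside one such mode that is missing at its saddle point; the second reaction has no bond to hydrogen that breaks and keeps every such mode. Of the two zero-point steps the modes above 2,500 cm-1 give -4.3 in the first reaction and -0.1 kcal/mol in the second, the lower in the first reaction; all other modes together give -1.0 in the first and -2.6 kcal/mol in the second.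

In this pair, as in 82 of 100 of its kind, the lower zero-point step is that of the reaction with a hydrogen among the atoms whose bonds form or break; here every pair of the kind is counted, whichever step leads, and only the two zero-point steps are compared. In the first reaction one stretch of a bond to hydrogen, a mode above 2,500 cm-1, is there in the reactant and not at the saddle point: that of the bond that breaks; its zero-point energy comes off the barrier; of the gap of 4.2 kcal/mol that the modes above 2,500 cm-1 put between the two zero-point steps, all other modes together close 1.6 kcal/mol again.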